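The bonds to be made in `C[CH:6]=[N+:3]=[N-:4].C/[CH:7]=[N:8]/c1ccc(Cl)cc1>>C[C@@H:6]1[N:3]=[N:4][N:8](c2ccc(Cl)cc2)[C@@H:7]1C` are C6-C7 and N4-N8, and none has to be broken outright. The step drawn here, read from left to right, is a 1,3-dipolar cycloaddition of a diazo compound to an imine.

What are the two molecules? The diazo compound `C[CH:6]=[N+:3]=[N-:4]` is diazoethane. Its reacting chain runs C6, N3, N4. C6 bears a methyl group and one hydrogen and is doubly bonded to N3. N3 carries the formal positive charge and is doubly bonded to the terminal N4, which carries the formal negative charge. The imine `C/[CH:7]=[N:8]/c1ccc(Cl)cc1` is derived from acetaldehyde and para-chloroaniline. C7 bears a methyl group and one hydrogen and is doubly bonded to N8. N8 bears a para-chlorophenyl group and no hydrogen. The chlorine stands on the benzene ring opposite N8, and no bond to it changes.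

Which atom meets which? The carbon of the diazo compound, C6, joins the imine carbon, C7. The terminal nitrogen, N4, joins the imine nitrogen, N8. N3 gains no new partner. At the saddle point the reacting atoms C6, N3, N4, N8 and C7 form a ring of five atoms.

What becomes of the multiple bonds already present? C6-N3 drops to a single bond. C7-N8 drops to a single bond. N3-N4 is drawn as a double bond on both sides of the arrow.

What is new in the product? `C[C@@H:6]1[N:3]=[N:4][N:8](c2ccc(Cl)cc2)[C@@H:7]1C` is a triazoline, a five-membered ring closed by the two new bonds. C6 and C7 are now stereocentres, each with its methyl group and hydrogen, N8 keeps its aryl group, and no formal charge remains.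

The geometries come from B3LYP-D3(BJ)/def2-SVP; the barriers, electronic energies in the gas phase, count from the separated molecules. At B3LYP/def2-SVP this step's barrier is 20.5 kcal/mol, at B3LYP-D3(BJ)/def2-SVP 12.0 kcal/mol: a move by -8.5 kcal/mol. In its class, 46 steps computed alike, the same change comes to -8.5 kcal/mol in the median and to between -10.2 kcal/mol and -6.5 kcal/mol in eight of ten: this step lies inside that span. For a next step of this class computed alike: add the class's median to the barrier at B3LYP/def2-SVP and allow for 2.0 kcal/mol: in eight of ten or more of these steps the sum lay that near the barrier at B3LYP-D3(BJ)/def2-SVP. For this step too the sum came within the allowance: 12.0 kcal/mol, 0.0 kcal/mol from its barrier at B3LYP-D3(BJ)/def2-SVP; without the median added the miss is 8.5 kcal/mol; this step is one of the 46 steps counted.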